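What sits at the reacting atoms of `CS[C:7](=[S:8])[O:2][C@:9]1(C(F)F)CCCC[CH2:3]1>>CS[C:7]([SH:8])=[O:2].FC(F)[C:9]1=[CH:3]CCCC1`? C9 is a carbon of a cyclohexane ring; it carries O2 and a difluoromethyl group, and it bears no hydrogen. Its ring neighbour C3 is a methylene carbon that carries H3. O2 is bonded to C7, a thiocarbonyl carbon that bears a methylsulfanyl group and the sulfur S8.

As drawn, from left to right, this step is a Chugaev elimination.

Which molecules stand on each side? The left side holds one molecule, `CS[C:7](=[S:8])[O:2][C:9]1(C(F)F)CCCC[CH2:3]1`, a xanthate ester on that ring. The right side holds two: `CS[C:7](=[O:2])[SH:8]`, in which C7 is a carbonyl carbon and S8 is a thiol sulfur, and `FC(F)[C:9]1=[CH:3]CCCC1`, a cyclohexene with the difluoromethyl group on C9.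

Which bonds change? H3 passes from C3 to S8: H3-S8 forms and H3-C3 breaks. C9-O2 breaks as well. C3-C9 rises to a double bond, O2-C7 rises to a double bond, and C7-S8 drops to a single bond.

What shape do the reacting atoms take? At the transition state they form a ring of six atoms: C3, H3, S8, C7, O2 and C9.

Each reaction energy is taken between the separate, relaxed molecules of the two sides; the two levels differ in how the energy is computed, not in the structures: the geometries are those of B3LYP-D3(BJ)/def2-SVP; the energies are electronic, in the gas phase. This step's reaction energy reads 3.7 kcal/mol at M06-2X/def2-TZVP and 2.4 kcal/mol at ωB97M-V/def2-TZVP: a shift of -1.3 kcal/mol. For this class (148 counted steps), shifts run from -1.5 kcal/mol to -0.3 kcal/mol in eight cases of ten, with a median of -0.8 kcal/mol; this step is among those counted and lies inside that span. Given a further step of the class, the estimate of the reaction energy at ωB97M-V/def2-TZVP is the value at M06-2X/def2-TZVP less 0.8 kcal/mol; 0.7 kcal/mol is the margin, as far as that span reaches from the median; the margin is on the shift between the two levels alone, not on how accurate either level is. For this step the rule yields 3.7 kcal/mol less 0.8 kcal/mol, that is 2.9 kcal/mol; at ωB97M-V/def2-TZVP the calculation gives 2.4 kcal/mol, 0.5 kcal/mol away, inside the margin.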